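The question is how high the barrier of this step is, and what number stands for that height in each kind of energy that the calculation offers.

In `C1COC(/[CH:7]=[S+:6]/[O-:8])O1.FC(F)(F)[C:2]#[CH:9]>>FC(F)(F)[C:2]1=[CH:9][C@H:7](C2OCCO2)[S:6][O:8]1`, the bonds C7-C9 and O8-C2 have to form, C7-S6 drops to a single bond and C9-C2 drops to a double bond. In the drawing, C7 carries the ring with two oxygens, C2 carries the trifluoromethyl group and C9 carries a hydrogen. C7 is joined to S6 and S6 to O8, while the alkyne supplies C2 and C9, so a ring of five atoms closes through C2, C9, C7, S6 and O8. The step drawn here, read from left to right, is a 1,3-dipolar cycloaddition of a sulfine (a thiocarbonyl oxide) to an alkyne.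

Several questions are open. How high does the saddle point stand above the separated molecules? What becomes of that figure once vibrations enter, and then enthalpy and free energy? How much hangs on the treatment of low modes, and how much on the standard state? Where does the step lead?

To begin with the convention: energies are given in electronic energy at ωB97M-V/def2-TZVP//B3LYP-D3(BJ)/def2-SVP in the gas phase, unless something else is named, and a barrier is counted from the separated molecules. On that footing the step faces a barrier in electronic energy above the separated molecules at ωB97M-V/def2-TZVP//B3LYP-D3(BJ)/def2-SVP in the gas phase that comes to 18.1 kcal/mol.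

Zero-point energy is the vibrational energy that every molecule retains in its lowest quantum state. With this term the step has a barrier in electronic energy with zero-point energy above the separated molecules at ωB97M-V/def2-TZVP//B3LYP-D3(BJ)/def2-SVP in the gas phase that comes to 18.9 kcal/mol. Going from electronic energy to electronic energy with zero-point energy at B3LYP-D3(BJ)/def2-SVP in the gas phase moves the barrier, counted from the separated molecules, by 0.9 kcal/mol, which counts as about the same.

Enthalpy comes next, and here the step carries a barrier in enthalpy above the separated molecules at ωB97M-V/def2-TZVP//B3LYP-D3(BJ)/def2-SVP in the gas phase that comes to 18.5 kcal/mol. Going from electronic energy to enthalpy at B3LYP-D3(BJ)/def2-SVP in the gas phase moves the barrier, counted from the separated molecules, by 0.5 kcal/mol, which counts as about the same.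

Free energy follows, in its harmonic form to start with, and the calculation arrives at a barrier in free energy (harmonic, 1 atm) above the separated molecules at ωB97M-V/def2-TZVP//B3LYP-D3(BJ)/def2-SVP in the gas phase that comes to 31.1 kcal/mol. Going from electronic energy to free energy (harmonic, 1 atm) at B3LYP-D3(BJ)/def2-SVP in the gas phase raises the barrier, counted from the separated molecules, by 13.0 kcal/mol.

The low modes are the next choice. Treated after Grimme, they give a barrier in free energy (low modes after Grimme, 1 atm) above the separated molecules at ωB97M-V/def2-TZVP//B3LYP-D3(BJ)/def2-SVP in the gas phase that comes to 32.1 kcal/mol. Going from electronic energy to free energy (low modes after Grimme, 1 atm) at B3LYP-D3(BJ)/def2-SVP in the gas phase raises the barrier, counted from the separated molecules, by 14.0 kcal/mol.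

The standard state is the remaining choice. With harmonic modes, the step then shows a barrier in free energy (harmonic, 1 M) above the separated molecules at ωB97M-V/def2-TZVP//B3LYP-D3(BJ)/def2-SVP in the gas phase that comes to 29.2 kcal/mol. Going from electronic energy to free energy (harmonic, 1 M) at B3LYP-D3(BJ)/def2-SVP in the gas phase raises the barrier, counted from the separated molecules, by 11.1 kcal/mol. With low modes after Grimme, the saddle point stands at a barrier in free energy (low modes after Grimme, 1 M) above the separated molecules at ωB97M-V/def2-TZVP//B3LYP-D3(BJ)/def2-SVP in the gas phase that comes to 30.2 kcal/mol. Going from electronic energy to free energy (low modes after Grimme, 1 M) at B3LYP-D3(BJ)/def2-SVP in the gas phase raises the barrier, counted from the separated molecules, by 12.1 kcal/mol.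

The step ends with a reaction energy of -56.6 kcal/mol in electronic energy between the minima at the two ends of the path at ωB97M-V/def2-TZVP//B3LYP-D3(BJ)/def2-SVP in the gas phase. The path also shows a reaction energy of -65.8 kcal/mol in electronic energy between the minima at the two ends of the path at B3LYP-D3(BJ)/def2-SVP in the gas phase.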